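In the reactant `C[C:1](C)=[C:8](C)[C@@:4](C)(N)[OH:6]` the hydroxyl oxygen O6 sits on C4, a carbon that also bears an amino group and a methyl group. C4 is bonded to C8, which carries one methyl group and is drawn with a double bond to C1; C1 in turn carries two methyl groups. In the product `C[C:1](C)([OH:6])/[C:8](C)=[C:4](/C)N` the oxygen stands on C1, and the double bond is drawn between C8 and C4, with the amino group now on an alkene carbon. Reading the two drawings against each other gives the bookkeeping of the step. C1-O6 forms. C4-O6 breaks. C8-C1 drops to a single bond, and C4-C8 rises to a double bond. The hydroxyl group thus passes from one end of a three-carbon unit to the other, keeping its hydrogen, while the double bond shifts the opposite way.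

At the saddle point the reacting atoms C1, C8, C4 and O6 form a ring of four atoms. The saddle point and the minima on both sides of it were optimised at B3LYP-D3(BJ)/def2-SVP in the gas phase, and every other level discussed below is a single point on those structures.

Two questions are open for a case of this kind. How high is the barrier for moving the oxygen across this four-membered arrangement? And how does the number differ when the energies are evaluated again at other levels?

A convention is needed for what comes next: energies are given in electronic energy at B3LYP-D3(BJ)/def2-SVP in the gas phase, unless something else is named, and a barrier is counted from the minimum at the reactant end of the path. For the geometry's own level the calculation finds a barrier of 56.3 kcal/mol in electronic energy above the minimum at the reactant end of the path at B3LYP-D3(BJ)/def2-SVP in the gas phase. The step ends with a reaction energy of -5.7 kcal/mol in electronic energy between the minima at the two ends of the path at B3LYP-D3(BJ)/def2-SVP in the gas phase.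

The nearest relative by name is the same level with its dispersion term left out. It yields a barrier of 57.6 kcal/mol in electronic energy above the minimum at the reactant end of the path at B3LYP/def2-SVP//B3LYP-D3(BJ)/def2-SVP in the gas phase, and going from B3LYP-D3(BJ)/def2-SVP to B3LYP/def2-SVP//B3LYP-D3(BJ)/def2-SVP, in electronic energy in the gas phase, raises the barrier, counted from the minimum at the reactant end of the path, by 1.3 kcal/mol. The accompanying value for the whole step is a reaction energy of -5.4 kcal/mol in electronic energy between the minima at the two ends of the path at B3LYP/def2-SVP//B3LYP-D3(BJ)/def2-SVP in the gas phase.

Next come the two levels with the triple-zeta basis set. The single points of one of them give a barrier of 59.6 kcal/mol in electronic energy above the minimum at the reactant end of the path at M06-2X/def2-TZVP//B3LYP-D3(BJ)/def2-SVP in the gas phase. Against the geometry's own level, going from B3LYP-D3(BJ)/def2-SVP to M06-2X/def2-TZVP//B3LYP-D3(BJ)/def2-SVP, in electronic energy in the gas phase, raises the barrier, counted from the minimum at the reactant end of the path, by 3.3 kcal/mol. For the two ends of the path this level has a reaction energy of -4.0 kcal/mol in electronic energy between the minima at the two ends of the path at M06-2X/def2-TZVP//B3LYP-D3(BJ)/def2-SVP in the gas phase.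

The remaining level returns a barrier of 56.3 kcal/mol in electronic energy above the minimum at the reactant end of the path at ωB97M-V/def2-TZVP//B3LYP-D3(BJ)/def2-SVP in the gas phase, along with a reaction energy of -3.9 kcal/mol in electronic energy between the minima at the two ends of the path at ωB97M-V/def2-TZVP//B3LYP-D3(BJ)/def2-SVP in the gas phase. As for its shift, going from B3LYP-D3(BJ)/def2-SVP to ωB97M-V/def2-TZVP//B3LYP-D3(BJ)/def2-SVP, in electronic energy in the gas phase, moves the barrier, counted from the minimum at the reactant end of the path, by 0.0 kcal/mol, which counts as about the same.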